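Three bonds are at stake in `C[N:5]([Cl:1])[B-:2]1([C:3](C)(C)C)OCCO1>>C[N:5]([B:2]1OCCO1)[C:3](C)(C)C.[Cl-:1]`: C3-N5 forms, while C3-B2 and N5-Cl1 break.

The step drawn here, read from left to right, is a shift of carbon from boron to nitrogen with loss of chloride.

What sits on these atoms? C3 is the central carbon of a tert-butyl group and is drawn on B2, which bears a formal negative charge and two ring oxygens. N5 carries a methyl group, the chlorine Cl1 and B2. The ring in the reactant has five members: boron, two oxygens and two carbons. In the product, N5 holds the methyl group, C3 and B2, and Cl1 stands apart as chloride.

What motion carries the molecule across the saddle point? The optimised structure has a single imaginary frequency of 289i cm-1, and N5-Cl1 makes up 59% of the stretching of the three forming and breaking bonds in the imaginary mode.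

How far apart are the reacting atoms at that point? The transition state has lengths of 2.46 Å for C3-N5 and 1.84 Å for C3-B2 and 2.39 Å for N5-Cl1 at the transition state. The reactant has C3-B2 measuring 1.67 Å at the reactant end of the path and N5-Cl1 measuring 1.83 Å.

Which bond has come furthest by then? The charges are IAO charges and the bond orders are of Wiberg's kind, in the IAO basis. N5-Cl1 has made 57% of its change in bond order at the transition state, while C3-B2 has made 31% of its change in bond order. As for the bond that forms, C3-N5 has made 20% of its change in bond order. In sequence, along the path N5-Cl1 changes before C3-N5.

Where does the charge go as chlorine departs? The reactant has Cl1 with a charge of -0.15 e at the reactant end of the path, and the saddle point has Cl1 with a charge of -0.63 e at the transition state.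

Where between reactant and product does this structure lie? On average the three forming and breaking bonds stand at 36% of their change in bond order, and this is an early transition state. Does the path pause at an intermediate? Along the path the bonds change in one stage.

How high is the climb, and where does the step end? What follows is free energy (low modes after Grimme, 1 atm) at B3LYP-D3(BJ)/ma-def2-SVP (with p functions on hydrogen) in a conductor-like polarizable continuum model of tetrahydrofuran, with each barrier counted from the minimum at the reactant end of the path, wherever nothing else is named; the geometries were optimised in that medium too. The calculation gives a barrier that comes to 6.4 kcal/mol above the minimum at the reactant end of the path, in free energy (low modes after Grimme, 1 atm) at B3LYP-D3(BJ)/ma-def2-SVP (with p functions on hydrogen) in a conductor-like polarizable continuum model of tetrahydrofuran. The step ends with a reaction energy of -79.0 kcal/mol between the minima at the two ends of the path, in free energy (low modes after Grimme, 1 atm) at B3LYP-D3(BJ)/ma-def2-SVP (with p functions on hydrogen) in a conductor-like polarizable continuum model of tetrahydrofuran. On the same geometries the more reliable ωB97M-V/def2-TZVP puts this step's barrier 11.6 kcal/mol higher than B3LYP-D3(BJ)/ma-def2-SVP does. ωB97M-V/def2-TZVP also gives this step a reaction energy of -71.2 kcal/mol in free energy.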